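What changes in the bonds of the step `Clc1cccc([C@H:3]([CH:7]=[CH2:2])[O:4][C:5]#[N:8])c1>>Clc1cccc(/[CH:3]=[CH:7]\[CH2:2][N:8]=[C:5]=[O:4])c1`, and what barrier does the calculation give for it?

N8-C2 has to be made and O4-C3 has to be broken. As drawn, from left to right, this step is a [3,3]-sigmatropic rearrangement of an allylic cyanate or thiocyanate to an isocyanate or isothiocyanate.

The reactant has one stereocentre, C3, which bears one hydrogen, an aryl ring, O4 and C7. The aryl ring carries a chlorine meta to the ring carbon joined to C3. C7 bears one hydrogen and is double-bonded to C2, a methylene end. O4 links C3 to C5, and C5 is triple-bonded to N8, which stands at the end of the cyanate group. C3, C7 and C2 make up a three-carbon chain: the oxygen stands on one end of it, and the new bond to nitrogen lands on the other.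

Four further bonds change their order. C5-O4 rises to a double bond. N8-C5 drops from a triple bond to a double bond. C3-C7 rises to a double bond, and C7-C2 drops to a single bond. At the saddle point the reacting atoms C2, C7, C3, O4, C5 and N8 form a ring of six atoms. The aryl ring and its chlorine stand outside that set.

The product carries its isocyanate group on C2 through N8, and O4 is now a terminal oxygen on C5. C3 bears the aryl ring and one hydrogen and has ceased to be a stereocentre. The new C3-C7 double bond is drawn cis, with the aryl ring and C2 on one side.

Both barriers are electronic energies in the gas phase, counted from the reactant at its lowest located minimum, on geometries from B3LYP-D3(BJ)/def2-SVP. 12.3 kcal/mol at B3LYP-D3(BJ)/def2-SVP, 18.4 kcal/mol at ωB97M-V/def2-TZVP: this step's barrier moves by +6.1 kcal/mol between the two. The class's own record, 165 steps computed alike: a median move of +5.1 kcal/mol, eight of ten from +4.1 kcal/mol to +6.9 kcal/mol: this step lies inside that span. The barrier at B3LYP-D3(BJ)/def2-SVP with the class's median added came within 1.8 kcal/mol of the barrier at ωB97M-V/def2-TZVP in eight of ten or more of these steps: allow for as much on a next step of the class. On this step itself 12.3 kcal/mol with the median added gives 17.4 kcal/mol, 1.0 kcal/mol from the 18.4 kcal/mol at ωB97M-V/def2-TZVP: within that allowance.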